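The groups at the reacting atoms can be read straight off the drawing: `C[CH:4]=[N+:8]=[N-:9].CC(C)N(C)[C:5]#[N:6]>>CC(C)N(C)[C:5]1=[N:6][N:9]=[N:8][C@@H:4]1C`. As drawn, from left to right, this step is a 1,3-dipolar cycloaddition of a diazo compound to a nitrile.

In the diazo compound `C[CH:4]=[N+:8]=[N-:9]`, the carbon C4 carries a methyl group and a hydrogen and is double-bonded to N8, which has the formal plus charge, while the end nitrogen N9 has the formal minus charge. In the nitrile `CC(C)N(C)[C:5]#[N:6]`, the carbon C5 is tied to an amine nitrogen that bears a methyl group and an isopropyl group, and N6, at the far end of the triple bond, carries nothing else. Two bonds form: C4-C5 joins the diazo carbon to the nitrile carbon, and N9-N6 joins the two end nitrogens. C4-N8 drops to a single bond, and the triple bond C5-N6 becomes a double bond. The product `CC(C)N(C)[C:5]1=[N:6][N:9]=[N:8][C@@H:4]1C` has a new five-membered ring made of C4, C5, N6, N9 and N8, with no formal charges left. C4 is now a stereocentre bearing the methyl group and the hydrogen, and C5 is a ring carbon bearing the amine nitrogen.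

Gas phase, electronic energies, barriers from the separated molecules; the geometries come from B3LYP-D3(BJ)/def2-SVP. -2.3 kcal/mol: by so much this step's barrier moves from M06-2X/def2-TZVP, 22.0 kcal/mol, to ωB97M-V/def2-TZVP, 19.7 kcal/mol. In its class, 55 steps computed alike, the same change comes to -1.9 kcal/mol in the median and to between -2.9 kcal/mol and -1.0 kcal/mol in eight of ten: this step lies inside that span. Take the barrier at M06-2X/def2-TZVP of a next step computed alike and add the median of its class; the barrier at ωB97M-V/def2-TZVP should lie within 1.0 kcal/mol of that: in the class itself that held for eight of ten or more of the steps. If nothing is added, this step's barrier at M06-2X/def2-TZVP is 2.3 kcal/mol off the one at ωB97M-V/def2-TZVP; the class's median added gives a sum of 20.1 kcal/mol, 0.4 kcal/mol away: within the allowance. The 55 steps counted include this step.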